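`C[CH2:1][C:8](N)=[CH2:4].[NH:5]=[CH2:3]`

An amino group sits on C8, and C8 carries a double bond to C4, a methylene end. On the other side of C8 stands C1, a methylene carbon that bears a methyl group, the hydrogen H1 and one further hydrogen. The partner is methanimine, in which C3 and N5 are joined by a double bond. The step as drawn is `C[CH2:1][C:8](N)=[CH2:4].[NH:5]=[CH2:3]>>C/[CH:1]=[C:8](/N)[CH2:4][CH2:3][NH2:5]`.

Steps of two public data sets, computed anew, with the same pattern of forming, breaking and order-changing bonds between the same elements make up its class.

What else do the reacting atoms carry? C4 and C3 each bear two hydrogens, and N5 bears one. Among the reacting atoms, the amino group on C8 and the methyl group on C1 are the two substituents other than hydrogen. The alkene and the methanimine are both open-chain molecules, and neither holds a ring as drawn.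

Which bonds are made and lost? Two bonds form. C4-C3 forms between the two molecules, joining the methylene end of the alkene to the carbon of the partner. N5-H1 forms on the nitrogen of the partner. One bond breaks: C1-H1.

Which bonds change their order? There are three. C4-C8 drops to a single bond, C8-C1 rises to a double bond, and C3-N5 drops to a single bond.

Which atoms take part in the ring? At the saddle point the reacting atoms form a ring of six atoms: C1, H1, N5, C3, C4 and C8.

What is new in the product, `C/[CH:1]=[C:8](/N)[CH2:4][CH2:3][NH2:5]`? It is one open chain, with a new carbon-carbon link and a new amino group with two hydrogens at its end, on N5. Its double bond now lies between the carbon with the methyl group and the carbon with the original amino group.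

Geometries from B3LYP-D3(BJ)/def2-SVP; on them electronic energies in the gas phase, barriers from the separated molecules.

This step's barrier reads 25.2 kcal/mol at M06-2X/def2-TZVP and 26.3 kcal/mol at ωB97M-V/def2-TZVP, a move by +1.1 kcal/mol. The 52 steps of its class computed alike show +1.4 kcal/mol in the median for that change, eight of ten between +0.3 kcal/mol and +2.1 kcal/mol: this step lies inside that span. The barrier at M06-2X/def2-TZVP with the class's median added came within 1.1 kcal/mol of the barrier at ωB97M-V/def2-TZVP in eight of ten or more of these steps: allow for as much on a next step of the class. For this step too the sum came within the allowance: 26.6 kcal/mol, 0.3 kcal/mol from its barrier at ωB97M-V/def2-TZVP; without the median added the miss is 1.1 kcal/mol; this step is one of the 52 steps counted.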